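`C[C:9](=[O:1])[CH:5]=[C:10]=[O:2].C[Si](C)(C)[C:4]#[CH:6]>>C[Si](C)(C)[c:4]1[c:10](=[O:2])[cH:5][c:9](C)[o:1][cH:6]1`

`C[C:9](=[O:1])[CH:5]=[C:10]=[O:2].C[C:4]#[CH:6]>>C[c:9]1[o:1][cH:6][c:4](C)[c:10](=[O:2])[cH:5]1`

Read from left to right, both reactions drawn here are of one class: each is a [4+2] cycloaddition of an alpha-oxoketene with an alkyne to a 4H-pyran-4-one.

Both members start from the same alpha-oxoketene. Its C9 carries a methyl group and the ketone oxygen O1, and C5 carries one hydrogen and is double-bonded to C10, the ketene carbon, which holds O2. The four atoms O1, C9, C5 and C10 are the four-atom unit of the cycloaddition. The other partner in both members is a terminal alkyne, with C4 triple-bonded to C6 and a hydrogen on C6. Two bonds form, the same two in each member: O1-C6 joins the ketone oxygen to the hydrogen-bearing alkyne carbon, and C10-C4 joins the ketene carbon to the other alkyne carbon. As drawn, no bond breaks outright. O1-C9 drops to a single bond, C9-C5 rises to a double bond, C5-C10 drops to a single bond, and C6-C4 goes from triple to double. The one group that changes stands on C4: the trimethylsilyl member has a trimethylsilyl group there, the methyl member a methyl group. That group sits directly on a reacting atom, C4, which gains the new bond to C10. Each product is a six-membered ring holding one oxygen atom. The ring runs O1, C6, C4, C10, C5, C9, with O2 on C10 as the ring ketone.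

The geometries come from B3LYP-D3(BJ)/def2-SVP for both levels; the two barriers have the same kind of zero: the separated molecules; the barriers are given in electronic energy, in the gas phase; which barrier is the lower is said only for gaps over 1.0 kcal/mol.

The trimethylsilyl member's barrier stands at 11.6 kcal/mol and the methyl member's at 16.5 kcal/mol at B3LYP-D3(BJ)/def2-SVP: the trimethylsilyl member has the lower barrier, by 4.9 kcal/mol.

At B3LYP-D3(BJ)/def2-TZVP the barrier is 15.8 kcal/mol for the trimethylsilyl member and 20.4 kcal/mol for the methyl member: the two lie 4.6 kcal/mol apart, and the trimethylsilyl member has the lower barrier.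

Set against B3LYP-D3(BJ)/def2-SVP, B3LYP-D3(BJ)/def2-TZVP moves the trimethylsilyl member's barrier by +4.2 kcal/mol and the methyl member's by +3.9 kcal/mol: the gap (the methyl member's barrier less the trimethylsilyl member's) goes from +4.9 kcal/mol to +4.6 kcal/mol and so moves by 0.3 kcal/mol.

With 299 pairs of 216 reactions of this class counted, barriers move by 3.6 kcal/mol in the median, gaps by 0.3 kcal/mol, each taken without its sign; in eight of ten pairs the gap moves by 0.6 kcal/mol at most; where the gap is called at B3LYP-D3(BJ)/def2-SVP, in 196 pairs, the order holds at B3LYP-D3(BJ)/def2-TZVP in 179, turns in none and is too close to call in 17; the count takes in this pair too.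

Should a further pair of this class come up, carry the gap over from B3LYP-D3(BJ)/def2-SVP to B3LYP-D3(BJ)/def2-TZVP unchanged and allow 0.6 kcal/mol, which covers eight cases of ten; a single barrier is another matter: its median move, 3.6 kcal/mol, is at least twice the gap's, 0.3 kcal/mol; the 0.6 kcal/mol comes from the spread of the gaps' moves and says nothing of the error of either level.

This pair's own move of the gap, 0.3 kcal/mol, lies within the 0.6 kcal/mol that covers eight cases of ten; the pair's order holds: the trimethylsilyl member has the lower barrier at B3LYP-D3(BJ)/def2-SVP and at B3LYP-D3(BJ)/def2-TZVP.

How often such an estimate holds was counted on some computed cases of the class; for further cases it may hold less often.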